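Notes to self on `Br[C:1]#[N+:5][O-:4].COC(=O)[C:7](Br)=[CH2:6]>>COC(=O)[C@@:7]1(Br)[O:4][N:5]=[C:1](Br)[CH2:6]1`, starting at the reacting atoms. C1 carries a bromine and is triple-bonded to N5; N5 bears a formal plus charge, and O4, attached to N5, bears a formal minus charge. In the alkene, C7 carries a bromine and the methyl ester group, and C6 is the methylene end.

As drawn, from left to right, this step is a 1,3-dipolar cycloaddition of a nitrile oxide to an alkene.

Two molecules stand on the left: the bromo-substituted nitrile oxide, which brings the chain C1, N5, O4, and the methyl ester of a bromo-substituted acrylic acid, which brings C6 and C7. One molecule stands on the right, a neutral five-membered ring running O4, N5, C1, C6, C7 with no formal charges drawn. C1-C6 forms between the carbon of the nitrile oxide and the methylene end. O4-C7 forms between the oxygen of the nitrile oxide and the alkene carbon with the bromine and the ester. C6-C7 drops to a single bond, and the triple C1-N5 of the left side is a double bond in the ring. C6 is now a ring methylene between C1 and C7. C7 is a stereocentre bonded to four different groups, and the product is drawn as one enantiomer.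

The comparison is of electronic energies in the gas phase; reaction energies are differences between the separate, relaxed molecules of the two sides; the geometries come from B3LYP-D3(BJ)/def2-SVP and stay the same at both levels. At B3LYP-D3(BJ)/def2-SVP this step's reaction energy is -49.8 kcal/mol; at ωB97M-V/def2-TZVP it is -57.3 kcal/mol; that is a shift of -7.5 kcal/mol. For this class (1,539 counted steps), the median shift is -7.2 kcal/mol and eight of ten fall between -9.6 kcal/mol and -5.8 kcal/mol; this step, one of those counted, lies inside that span. For a further step in this class, take 7.2 kcal/mol off the value at B3LYP-D3(BJ)/def2-SVP, and the result estimates its reaction energy at ωB97M-V/def2-TZVP, usually to within 2.4 kcal/mol, that span's farthest reach from its median; the margin tells how well the one level can stand in for the other in this class, not how accurate either is. Applied to this step, the rule turns -49.8 kcal/mol into -57.0 kcal/mol (less 7.2 kcal/mol); at ωB97M-V/def2-TZVP the calculation gives -57.3 kcal/mol, a gap of 0.3 kcal/mol, inside the margin.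

How often such an estimate holds was counted on some computed cases of the class; for further cases it may hold less often.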